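Question: how high is the barrier of the step below, and which different numbers can correctly be quoted for that one saddle point?

In `CC(=O)[C:4](C(C)=O)=[S+:9][O-:3].FC(F)(F)[C:6]#[CH:1]>>CC(=O)[C:4]1(C(C)=O)[S:9][O:3][CH:1]=[C:6]1C(F)(F)F`, C4 carries two acetyl groups and a double bond to S9. S9 bears the formal positive charge and is joined to O3, which bears the formal negative charge. On the alkyne, C6 carries the trifluoromethyl group and C1 carries a hydrogen. The new bonds are C4-C6 and O3-C1, so a ring of five atoms closes, made up of C4, S9, O3, C1 and C6. C4-S9 drops to a single bond, and the triple bond C6-C1 appears as a double bond in the product. The step drawn here, read from left to right, is a 1,3-dipolar cycloaddition of a sulfine (a thiocarbonyl oxide) to an alkyne.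

Three things are open. How high is the saddle point on the plainest count? How far does the number move with the kind of energy? And how far does it move with the starting point?

Energies are given in electronic energy at ωB97M-V/def2-TZVP//B3LYP-D3(BJ)/def2-SVP in the gas phase and a barrier is counted from the separated molecules, unless something else is named. For the bare electronic energy, the calculation finds a barrier of 21.3 kcal/mol at ωB97M-V/def2-TZVP//B3LYP-D3(BJ)/def2-SVP in the gas phase, in electronic energy, above the separated molecules.

What happens when the vibrations enter? The first correction brings a barrier of 22.2 kcal/mol at ωB97M-V/def2-TZVP//B3LYP-D3(BJ)/def2-SVP in the gas phase, in electronic energy with zero-point energy, above the separated molecules. Thermal terms then lead to a barrier of 21.7 kcal/mol at ωB97M-V/def2-TZVP//B3LYP-D3(BJ)/def2-SVP in the gas phase, in enthalpy, above the separated molecules.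

The free energy of activation is the free energy of the transition state minus that of the starting species, at a stated temperature and standard state. The step has a barrier of 35.7 kcal/mol at ωB97M-V/def2-TZVP//B3LYP-D3(BJ)/def2-SVP in the gas phase, in free energy (harmonic, 1 atm), above the separated molecules. A separate treatment of the low modes gives a barrier of 36.0 kcal/mol at ωB97M-V/def2-TZVP//B3LYP-D3(BJ)/def2-SVP in the gas phase, in free energy (low modes after Grimme, 1 atm), above the separated molecules.

The standard state is the next choice. With the new reference, the step has a barrier of 33.8 kcal/mol at ωB97M-V/def2-TZVP//B3LYP-D3(BJ)/def2-SVP in the gas phase, in free energy (harmonic, 1 M), above the separated molecules. Its counterpart with the low modes treated after Grimme is a barrier of 34.1 kcal/mol at ωB97M-V/def2-TZVP//B3LYP-D3(BJ)/def2-SVP in the gas phase, in free energy (low modes after Grimme, 1 M), above the separated molecules.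

From where is the climb counted? The two molecules also form a complex, and that minimum is a second zero. Taken from there, the step has a barrier of 27.0 kcal/mol at ωB97M-V/def2-TZVP//B3LYP-D3(BJ)/def2-SVP in the gas phase, in electronic energy, above the complex of the two partners. The same zero carries a barrier of 30.2 kcal/mol at ωB97M-V/def2-TZVP//B3LYP-D3(BJ)/def2-SVP in the gas phase, in free energy (harmonic, 1 M), above the complex of the two partners. Counted from the complex of the two partners the barrier in electronic energy at B3LYP-D3(BJ)/def2-SVP in the gas phase is 8.9 kcal/mol higher than counted from the separated molecules. The depth of the complex is no sharp number here: in a double-zeta basis close partners borrow each other's basis functions, and that lowers both the complex and the transition state by a few kcal/mol against the separated molecules.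

Where does the step lead? It leads to the ring with the sulfur-oxygen bond inside it.

The step shows a reaction energy of -52.3 kcal/mol at ωB97M-V/def2-TZVP//B3LYP-D3(BJ)/def2-SVP in the gas phase, in electronic energy, between the minima at the two ends of the path.

The calculation gives a reaction energy of -59.7 kcal/mol at B3LYP-D3(BJ)/def2-SVP in the gas phase, in electronic energy, between the minima at the two ends of the path.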